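Start with the groups on the reacting atoms in `CC(C)/[CH:7]=[N+:4]1\CCC(=O)[N-:2]1.C[N:8]=[CH2:3]>>CC(C)[C@@H:7]1[N:4]2CCC(=O)[N:2]2[N:8](C)[CH2:3]1`. Partner A is `CC(C)/[CH:7]=[N+:4]1\CCC(=O)[N-:2]1`, which bears N2, N4 and C7, and partner B is `[CH2:3]=[N:8]C`, which bears C3 and N8. C7 carries an isopropyl group and one hydrogen. N4 bears a formal positive charge, and its neighbour N2 bears a formal negative charge. A carbonyl group sits on N2. Partner A holds a five-membered ring. In partner B, C3 is a plain methylene end and N8 carries a methyl group.

As drawn, from left to right, this step is a 1,3-dipolar cycloaddition of an azomethine imine to an imine. This way round is one of two ways in which these two partners could add; calculation alone does not settle which way such partners take in an experiment.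

Which bonds have to change? C7-C3 forms and N2-N8 forms. C7-N4 drops to a single bond, and C3-N8 drops to a single bond. The product holds a second five-membered ring beside the first.

What does the structure look like between these ends? The optimised saddle point has exo shape and a single imaginary frequency of 470i cm-1. Its forming bonds stand at 1.97 Å for C7-C3 and 2.24 Å for N2-N8 at the transition state. The finished bonds show a C7-C3 distance of 1.55 Å at the product end of the path and an N2-N8 distance of 1.40 Å.

How far has each new bond come? The bond orders are of Wiberg's kind, in the IAO basis and the charges are IAO charges, at B3LYP-D3(BJ)/def2-SVP. At the transition state, N2-N8 is less advanced than C7-C3, because the bond order of N2-N8 at the transition state, 0.28, is smaller than that of C7-C3, 0.52. C7-C3 has covered 53% of the way to its product bond order at the transition state, and N2-N8 has covered 28% of the way to its product bond order.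

Where does this place the saddle point on the path? The two forming bonds have made 41% of their change in bond order on average, and the saddle point is central.

Which partner gives electrons on the way there? Partner A has given up 0.11 e of charge at the transition state, and partner B has taken up 0.11 e of charge at the transition state.

Now for the energies. The setting, unless another is named: electronic energy, ωB97M-V/def2-TZVP//B3LYP-D3(BJ)/def2-SVP, the gas phase, with a barrier measured from the separated molecules. How high is the barrier? The calculation gives a barrier that comes to 13.9 kcal/mol in electronic energy above the separated molecules at ωB97M-V/def2-TZVP//B3LYP-D3(BJ)/def2-SVP in the gas phase.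

What does it cost to bend each partner into shape, and what comes back once they interact? The 19.5 kcal/mol of electronic energy to distort partner A, the 12.3 kcal/mol of electronic energy to distort partner B and the electronic interaction energy of -23.2 kcal/mol between them add up to the barrier of 8.6 kcal/mol in electronic energy above the separated molecules at B3LYP-D3(BJ)/def2-SVP in the gas phase.

Where does the step end? It closes with a reaction energy that comes to -18.0 kcal/mol in electronic energy between the separate, relaxed molecules of the two sides at ωB97M-V/def2-TZVP//B3LYP-D3(BJ)/def2-SVP in the gas phase.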